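`C/[N:4]=[N+:8](\C)[N-:2]c1c(F)c(F)c(F)c(F)c1F.Cl[C:5]#[CH:7]>>C[N:4]1[N:8](C)[N:2](c2c(F)c(F)c(F)c(F)c2F)[CH:7]=[C:5]1Cl`

`C/[N:4]=[N+:8](\C)[N-:2]c1cccc(Cl)c1.Cl[C:5]#[CH:7]>>C[N:4]1[N:8](C)[N:2](c2cccc(Cl)c2)[CH:7]=[C:5]1Cl`

Taken from left to right as drawn, the one reaction is a 1,3-dipolar cycloaddition of an azimine to an alkyne and so is the other.

The single change between the two structures is the aryl group on N2: a pentafluorophenyl group in the pentafluorophenyl member, a 3-chlorophenyl group in the 3-chlorophenyl member. On the left-hand side of each reaction stand two molecules. One is an azimine, a chain of three nitrogen atoms: N4, bearing a methyl group, is double-bonded to N8, which bears a methyl group and a positive formal charge; N8 is singly bonded to N2, which bears the negative formal charge and the aryl group. The other molecule is chloroethyne, with chlorine on C5, hydrogen on C7 and a triple bond between these two carbons. On the right-hand side stands one molecule without formal charges, built around a ring of five atoms: N4, N8, N2, C7 and C5. Two bonds form, N4-C5 and N2-C7. N4-N8 drops to a single bond, and C5-C7 drops to a double bond. On both sides, the aryl group is attached directly to N2, an atom whose bonds change, through one ring carbon. In the pentafluorophenyl member, each of the five remaining ring carbons carries fluorine. In the 3-chlorophenyl member, one chlorine stands two ring bonds from the attached carbon, and the other ring positions carry hydrogen. These halogen atoms lie further off from N2.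

A reaction energy is, for both members, the difference between the separate, relaxed molecules of the two sides, left-hand side subtracted from right-hand side; the reaction energies compared are electronic ones, for the gas phase; structures are not part of the comparison: reactants and products are those optimised at B3LYP-D3(BJ)/def2-SVP for both levels; which member has the lower, that is the more negative, reaction energy is said only for differences above 1.0 kcal/mol.

The pentafluorophenyl member has a reaction energy of -59.1 kcal/mol at B3LYP-D3(BJ)/def2-SVP, the 3-chlorophenyl member one of -61.2 kcal/mol: the 3-chlorophenyl member is lower in reaction energy by 2.1 kcal/mol.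

The pentafluorophenyl member's reaction energy at ωB97M-V/def2-TZVP amounts to -58.2 kcal/mol, the 3-chlorophenyl member's to -62.8 kcal/mol; the difference comes to 4.6 kcal/mol, and the lower value belongs to the 3-chlorophenyl member.

The difference, the 3-chlorophenyl member's reaction energy less the pentafluorophenyl member's, is itself a reaction energy: that of a formal exchange, the 3-chlorophenyl member's reaction run forwards and the pentafluorophenyl member's run backwards.

The pentafluorophenyl member's reaction energy shifts by +0.9 kcal/mol between B3LYP-D3(BJ)/def2-SVP and ωB97M-V/def2-TZVP; the 3-chlorophenyl member's shifts by -1.6 kcal/mol; that takes the difference from -2.1 kcal/mol to -4.6 kcal/mol: a change of 2.5 kcal/mol.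

The count for this class covers 570 pairs built from 377 reactions: signs aside, the median is 1.6 kcal/mol for a reaction energy's shift and 1.1 kcal/mol for a difference's change, and 2.0 kcal/mol bounds the change in eight pairs out of ten; a lower member is named at B3LYP-D3(BJ)/def2-SVP in 447 pairs; at ωB97M-V/def2-TZVP that member stays lower in 417, gives way in 1, and the call is too close in 29; this pair is part of that count.

If the pair is a new one of this class, the difference at B3LYP-D3(BJ)/def2-SVP serves as the estimate at ωB97M-V/def2-TZVP, to within 2.0 kcal/mol eight times out of ten; the lower member stays the lower in 417 of 447 pairs that can be ranked; one reaction energy alone shifts by 1.6 kcal/mol in the median, more than the 1.1 kcal/mol of a difference but short of double; the 2.0 kcal/mol reflects how the differences scatter, not how accurate either level is.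

This pair's own difference changes by 2.5 kcal/mol between the two settings, outside the rule's 2.0 kcal/mol; the 3-chlorophenyl member stays the lower member, at B3LYP-D3(BJ)/def2-SVP and at ωB97M-V/def2-TZVP.

How often such an estimate holds was counted on some computed cases of the class; for further cases it may hold less often.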